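`[CH3:4][OH:9].COC(=O)C[N:2]=[CH2:5]>>[CH2:4]=[O:9].COC(=O)C[NH:2][CH3:5]`

`[CH3:4][OH:9].Fc1cc(F)cc([N:2]=[CH2:5])c1>>[CH2:4]=[O:9].Fc1cc(F)cc([NH:2][CH3:5])c1`

One class holds both reactions shown: taken from left to right as drawn, either one is an uncatalysed transfer of two hydrogens from an alcohol to an imine.

Both reactions start from methanol, with carbon C4 and oxygen O9, and both end in formaldehyde. Beside the methanol on the left-hand side stands an imine, whose methylene end C5 is double-bonded to N2. Beside the formaldehyde on the right-hand side stands a secondary amine, in which C5 is a methyl carbon and N2 bears a hydrogen. The right-hand side has two bonds that the left-hand side lacks, H4-C5 and H9-N2. Two bonds of the left-hand side are gone, H4-C4 and O9-H9. C4-O9 rises to a double bond, and C5-N2 drops to a single bond.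

The one group that is changed stands directly on N2, an atom whose bonds change, on both sides of each reaction. In the (methoxycarbonyl)methyl member, N2 carries a methylene carbon, and the ester group is attached to that carbon. In the 3,5-difluorophenyl member, N2 carries a ring carbon of a benzene ring, with a fluorine on each of the two meta positions. The atom through which the group is attached lies two bonds from C5. C4 and O9 lie in the other molecule.

The same structures, optimised at B3LYP-D3(BJ)/def2-SVP, are used for both kinds of energy, and the harmonic frequencies come from that level; one definition serves both members: right-hand side less left-hand side, taken between the separate, relaxed molecules of the two sides; only the kind of energy changes; level and medium stay B3LYP-D3(BJ)/def2-SVP and the gas phase; lower means further towards the negative; at 1.0 kcal/mol or less apart, two reaction energies are too close to call; each free energy is that of ideal gases at 1 atm and 298.15 K. The (methoxycarbonyl)methyl member's reaction energy in electronic energy amounts to -8.3 kcal/mol, the 3,5-difluorophenyl member's to -10.9 kcal/mol: a difference of 2.6 kcal/mol, and the 3,5-difluorophenyl member lies lower. In free energy, -7.4 kcal/mol is computed as the reaction energy of the (methoxycarbonyl)methyl member, -11.2 kcal/mol as that of the 3,5-difluorophenyl member: a difference of 3.8 kcal/mol, and the 3,5-difluorophenyl member lies lower. On paper, the 3,5-difluorophenyl member's reaction forwards and the (methoxycarbonyl)methyl member's backwards add up to an exchange, whose energy is the 3,5-difluorophenyl member's reaction energy less the (methoxycarbonyl)methyl member's. From electronic energy to free energy, +0.9 kcal/mol is the shift of the (methoxycarbonyl)methyl member's reaction energy and -0.3 kcal/mol that of the 3,5-difluorophenyl member's; the difference reads -2.6 kcal/mol in electronic energy and -3.8 kcal/mol in free energy and so changes by 1.2 kcal/mol. For this class the count runs over 133 pairs, which draw on 123 reactions: this change of the kind of energy shifts a reaction energy by 0.5 kcal/mol and the difference within a pair by 0.3 kcal/mol, median sizes; in eight pairs out of ten the difference changes by at most 0.8 kcal/mol; for the 91 pairs that can be ranked in electronic energy, the ranking in free energy is the same in 87, reversed in none and too close to call in 4; this pair is part of that count. Given a further pair from this class, the difference in free energy can be put equal to the one in electronic energy, a rule that is off by 0.8 kcal/mol or less eight times out of ten; the lower member stays the lower in 87 of 91 pairs that can be ranked; one reaction energy alone shifts by 0.5 kcal/mol in the median, more than the 0.3 kcal/mol of a difference but short of double; agreement between the two settings is counted; the accuracy of the harmonic treatment is a separate matter. This pair's own difference changes by 1.2 kcal/mol between the two settings, outside the rule's 0.8 kcal/mol; the ranking is the same both times: the 3,5-difluorophenyl member lies lower in electronic energy and in free energy.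

How often such an estimate holds was counted on some computed cases of the class; for further cases it may hold less often.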